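In the dipole `[CH2:3]=[N+:5]1CCC(=O)[N-:2]1`, the methylene carbon C3 is double-bonded to the positively charged N5, and the formally negative N2 stands next to the ring carbonyl group. In the alkene `[CH2:9]=[CH:1]OC(C)C`, C1 bears the isopropoxy group and C9 is a bare methylene end. The step as drawn is `O=C1CC[N+:5](=[CH2:3])[N-:2]1.CC(C)O[CH:1]=[CH2:9]>>CC(C)O[C@H:1]1[CH2:3][N:5]2CCC(=O)[N:2]2[CH2:9]1`. The step drawn here, read from left to right, is a 1,3-dipolar cycloaddition of an azomethine imine to an alkene. Two bonds form, C3-C1 and N2-C9, while C3-N5 and C1-C9 each drop to a single bond. In the product, two five-membered rings share the nitrogen-nitrogen bond.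

The forecaster reasoned that the two new bonds replacing two pi bonds should make the step strongly downhill. It thought that the lost delocalization of the dipole and the cost of the fused bicyclic system would take back some of that energy. For the barrier, the isopropoxy group was expected to make C9 the nucleophilic end of the alkene, with C3 as the electrophilic end of the dipole. The forecaster reasoned that joining C3 to C1 and C9 to N2 would mute the charge transfer that might lower the barrier. It judged that a fairly balanced bond formation would cost more than a polar approach.

The setting, unless another is named: electronic energy, ωB97M-V/def2-TZVP//B3LYP-D3(BJ)/def2-SVP, the gas phase, with a barrier measured from the separated molecules. The path computed for this step runs through the exo saddle point, though the endo one is lower in energy. The saddle point stands at a barrier of 15.7 kcal/mol at ωB97M-V/def2-TZVP//B3LYP-D3(BJ)/def2-SVP in the gas phase, in electronic energy, above the separated molecules. The blind forecast of 20.0 kcal/mol for the barrier in electronic energy above the separated molecules at ωB97M-V/def2-TZVP//B3LYP-D3(BJ)/def2-SVP in the gas phase was 4.3 kcal/mol too high.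

How does this number depend on the kind of energy? Zero-point energy is the vibrational energy that a molecule retains even in its lowest vibrational state. With that term, the calculation has a barrier of 17.2 kcal/mol at ωB97M-V/def2-TZVP//B3LYP-D3(BJ)/def2-SVP in the gas phase, in electronic energy with zero-point energy, above the separated molecules. Enthalpy gives a barrier of 16.4 kcal/mol at ωB97M-V/def2-TZVP//B3LYP-D3(BJ)/def2-SVP in the gas phase, in enthalpy, above the separated molecules. Free energy comes to a barrier of 31.3 kcal/mol at ωB97M-V/def2-TZVP//B3LYP-D3(BJ)/def2-SVP in the gas phase, in free energy (harmonic, 1 atm), above the separated molecules. The treatment of the low modes gives a barrier of 31.4 kcal/mol at ωB97M-V/def2-TZVP//B3LYP-D3(BJ)/def2-SVP in the gas phase, in free energy (low modes after Grimme, 1 atm), above the separated molecules. The change of standard state then leads to a barrier of 29.4 kcal/mol at ωB97M-V/def2-TZVP//B3LYP-D3(BJ)/def2-SVP in the gas phase, in free energy (harmonic, 1 M), above the separated molecules. With the low modes treated in the same way, the barrier stands at a barrier of 29.5 kcal/mol at ωB97M-V/def2-TZVP//B3LYP-D3(BJ)/def2-SVP in the gas phase, in free energy (low modes after Grimme, 1 M), above the separated molecules.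

The next question is the level of theory. One set of structures, the saddle point and the minima on both sides as optimised at B3LYP-D3(BJ)/def2-SVP, gives a barrier in electronic energy above the separated molecules in the gas phase of 11.0 kcal/mol at B3LYP-D3(BJ)/def2-SVP, 10.4 kcal/mol at B3LYP-D3(BJ)/6-31G(d), 16.6 kcal/mol at M06-2X/def2-TZVP and 15.7 kcal/mol at ωB97M-V/def2-TZVP. In electronic energy in the gas phase, the change from B3LYP-D3(BJ)/def2-SVP to B3LYP-D3(BJ)/6-31G(d)//B3LYP-D3(BJ)/def2-SVP moves the barrier, counted from the separated molecules, by 0.6 kcal/mol: the two values count as about the same. In electronic energy in the gas phase, the change from B3LYP-D3(BJ)/def2-SVP to M06-2X/def2-TZVP//B3LYP-D3(BJ)/def2-SVP raises the barrier, counted from the separated molecules, by 5.6 kcal/mol.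

The continuum solvents come last. Going from the gas phase to a conductor-like polarizable continuum model of acetonitrile at B3LYP-D3(BJ)/def2-SVP, in electronic energy, raises the barrier, counted from the separated molecules, by 5.4 kcal/mol, and going from the gas phase to the SMD (solvation model based on density) continuum model of acetonitrile at B3LYP-D3(BJ)/def2-SVP, in electronic energy, raises the barrier, counted from the separated molecules, by 4.5 kcal/mol. For the other solvent, going from the gas phase to a conductor-like polarizable continuum model of toluene at B3LYP-D3(BJ)/def2-SVP, in electronic energy, raises the barrier, counted from the separated molecules, by 2.8 kcal/mol, and going from the gas phase to the SMD (solvation model based on density) continuum model of toluene at B3LYP-D3(BJ)/def2-SVP, in electronic energy, raises the barrier, counted from the separated molecules, by 1.9 kcal/mol.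

What remains is where the step leads. The path ends at a reaction energy of -33.6 kcal/mol at ωB97M-V/def2-TZVP//B3LYP-D3(BJ)/def2-SVP in the gas phase, in electronic energy, between the minima at the two ends of the path. The geometry's own level has a reaction energy of -29.5 kcal/mol at B3LYP-D3(BJ)/def2-SVP in the gas phase, in electronic energy, between the minima at the two ends of the path. The separate molecules show a reaction energy of -40.4 kcal/mol at ωB97M-V/def2-TZVP//B3LYP-D3(BJ)/def2-SVP in the gas phase, in electronic energy, between the separate, relaxed molecules of the two sides. The blind forecast of -35.0 kcal/mol for the reaction energy in electronic energy between the separate, relaxed molecules of the two sides at ωB97M-V/def2-TZVP//B3LYP-D3(BJ)/def2-SVP in the gas phase was 5.4 kcal/mol too high.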